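In `c1ccc([C:7]#[N+:3][S-:5])cc1.[CH2:2]=[CH2:9]>>c1ccc([C:7]2=[N:3][S:5][CH2:9][CH2:2]2)cc1`, a phenyl ring sits on C7, and the chain runs from C7 through N3 to S5, which bears no further group. The other molecule on the left is ethene, with two hydrogens on C2 and two on C9. As drawn, from left to right, this step is a 1,3-dipolar cycloaddition of a nitrile sulfide to an alkene. The nitrile sulfide carries a formal plus charge on N3 and a formal minus charge on S5. The product is one molecule with no formal charges, a five-membered ring made of C7, N3, S5, C9 and C2. Two bonds form: C7-C2 joins the carbon that bears the phenyl ring to one end of ethene, and S5-C9 joins the sulfur to the other end. C7-N3, a triple bond on the left, is a double bond on the right. C2-C9 drops to a single bond, and both of these carbons are now ring methylene groups. No pair of bonded atoms comes apart. C7 now has the phenyl ring, N3 and C2 around it, and S5, a chain end on the left, has N3 and C9 as its two neighbours on the right. The energies are electronic, in the gas phase; reaction energies are differences between the separate, relaxed molecules of the two sides; both levels are run on one set of geometries, from B3LYP-D3(BJ)/def2-SVP. At B3LYP-D3(BJ)/def2-SVP this step's reaction energy is -45.5 kcal/mol; at B3LYP-D3(BJ)/def2-TZVP it is -42.4 kcal/mol; that is a shift of +3.1 kcal/mol. In this class, with 792 steps counted, the median shift is +3.6 kcal/mol and eight of ten fall between +2.7 kcal/mol and +4.7 kcal/mol; this step is among those counted and lies inside that span. Given a further step of the class, the class's rule gives its reaction energy at B3LYP-D3(BJ)/def2-TZVP as the one at B3LYP-D3(BJ)/def2-SVP plus 3.6 kcal/mol, give or take 1.1 kcal/mol (how far the span above reaches from its median); that margin is on the change of level alone. For this step the rule yields -45.5 kcal/mol plus 3.6 kcal/mol, that is -41.9 kcal/mol; the calculation at B3LYP-D3(BJ)/def2-TZVP has -42.4 kcal/mol, 0.5 kcal/mol away, inside the margin. With the geometries unchanged, a better level, ωB97M-V/def2-TZVP, gives this step a reaction energy of -52.9 kcal/mol.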